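`C(C[CH:8]=[CH2:6])C/[CH:9]=[C:4](\C1CC1)[CH:7]=[CH2:2]`

How can one saddle point be quoted with several different barriers, and which number is "the barrier"?

Let us read the structures before any energy. C9 is double-bonded to C4, C4 carries a cyclopropyl ring and is bonded to C7, and C7 is double-bonded to C2. A chain of three methylene groups links C9 to C8, and C8 is double-bonded to the terminal methylene C6. The step is drawn as `C(C[CH:8]=[CH2:6])C/[CH:9]=[C:4](\C1CC1)[CH:7]=[CH2:2]>>C1C[C@@H:8]2[CH2:6][CH2:2][CH:7]=[C:4](C3CC3)[C@H:9]2C1`. The step drawn here, read from left to right, is an intramolecular Diels-Alder reaction. C9-C8 and C2-C6 are the two new bonds. C4-C7 rises to a double bond. C9-C4, C7-C2 and C8-C6 each drop to a single bond. The product holds a five-membered ring fused to a six-membered ring, and the six-membered ring bears the cyclopropyl group.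

So how high is the saddle point on this path? What happens to that figure from one kind of energy to the next, and from where is it counted?

Unless the sentence names something else, read every energy as electronic energy at ωB97M-V/def2-TZVP on geometries from B3LYP-D3(BJ)/def2-SVP in the gas phase and every barrier as measured from the reactant at its lowest located minimum. We begin with the bare electronic energy, where the calculation places the saddle point at a barrier of 27.7 kcal/mol above the reactant at its lowest located minimum, in electronic energy at ωB97M-V/def2-TZVP//B3LYP-D3(BJ)/def2-SVP in the gas phase. Zero-point energy comes in next, and the step shows a barrier of 28.4 kcal/mol above the reactant at its lowest located minimum, in electronic energy with zero-point energy at ωB97M-V/def2-TZVP//B3LYP-D3(BJ)/def2-SVP in the gas phase. Enthalpy is the following kind, with a barrier of 27.1 kcal/mol above the reactant at its lowest located minimum, in enthalpy at ωB97M-V/def2-TZVP//B3LYP-D3(BJ)/def2-SVP in the gas phase. Free energy then brings a barrier of 30.9 kcal/mol above the reactant at its lowest located minimum, in free energy (harmonic, 1 atm) at ωB97M-V/def2-TZVP//B3LYP-D3(BJ)/def2-SVP in the gas phase.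

The soft vibrations need a word. The treatment of low modes after Grimme places each vibration's entropy between that of a harmonic oscillator and that of a free rotor, the softer the vibration the closer to the rotor, while zero-point energy and enthalpy stay harmonic. With that treatment, the step has a barrier of 30.1 kcal/mol above the reactant at its lowest located minimum, in free energy (low modes after Grimme, 1 atm) at ωB97M-V/def2-TZVP//B3LYP-D3(BJ)/def2-SVP in the gas phase.

The standard state is the remaining choice. The harmonic treatment at the new standard state comes to a barrier of 30.9 kcal/mol above the reactant at its lowest located minimum, in free energy (harmonic, 1 M) at ωB97M-V/def2-TZVP//B3LYP-D3(BJ)/def2-SVP in the gas phase. Low modes after Grimme at that standard state come to a barrier of 30.1 kcal/mol above the reactant at its lowest located minimum, in free energy (low modes after Grimme, 1 M) at ωB97M-V/def2-TZVP//B3LYP-D3(BJ)/def2-SVP in the gas phase.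

Now the starting point of the count. The path itself begins at a minimum of its own. Counted from there, the climb comes out as a barrier of 23.9 kcal/mol above the minimum at the reactant end of the path, in electronic energy at ωB97M-V/def2-TZVP//B3LYP-D3(BJ)/def2-SVP in the gas phase.

Where does the step lead? The path ends with a -41.2 kcal/mol reaction energy between the minima at the two ends of the path, in electronic energy at ωB97M-V/def2-TZVP//B3LYP-D3(BJ)/def2-SVP in the gas phase. The geometry level shows a -38.4 kcal/mol reaction energy between the minima at the two ends of the path, in electronic energy at B3LYP-D3(BJ)/def2-SVP in the gas phase.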